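Looking at `FC(F)(F)[C:4]([CH:3]=[C:7]=[O:5])=[O:9].C1C[C:8](=[O:2])CCO1>>FC(F)(F)[C:4]1=[CH:3][C:7](=[O:5])[O:2][C:8]2(CCOCC2)[O:9]1`, the forecaster pictured O9, C4, C3 and C7 as one conjugated four-atom unit and the carbonyl of C8 and O2 as the two-atom partner. As drawn, from left to right, this step is a [4+2] cycloaddition of an alpha-oxoketene with a carbonyl compound to a 1,3-dioxin-4-one. Partner A is `[O:5]=[C:7]=[CH:3][C:4](=[O:9])C(F)(F)F`, which bears C3, C4, O5, C7 and O9, and partner B is `[O:2]=[C:8]1CCOCC1`, which bears O2 and C8. In partner A, C4 bears the trifluoromethyl group and the ketone oxygen O9, while C7 is the central ketene carbon, bonded to C3 and O5. Partner B offers its ring carbonyl, with O2 on C8. Two bonds form, O9-C8 and C7-O2. No bond breaks outright in the drawing. The rest of the change is a shift of bonds already present: C4-C3 rises to a double bond, while C3-C7, O9-C4 and C8-O2 each drop to a single bond. In the product, C8 is a spiro carbon that holds both O2 and O9.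

The forecaster reasoned that the two new bonds would form to very different degrees. It thought that C7 would be strongly electrophilic and that the trifluoromethyl group on C4 would make it more so. The forecaster expected O2, with its lone pairs, to act as the natural nucleophile. C7-O2 should then lead strongly and come close to a real bond. The forecaster judged that the trifluoromethyl group would deplete O9 and that C8 would be only a moderate electrophile. O9-C8 should therefore stay long. The forecaster argued that the trifluoromethyl group would ease the attack on C7. It reasoned that a simple ketone partner and a loss of conjugation would still have to be paid for. A barrier to climb should remain after these opposing terms. The forecaster concluded that one advanced bond and one unformed bond would place the transition state in the central region.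

The calculation speaks to these items one at a time, beginning with the energy. What follows is electronic energy at ωB97M-V/def2-TZVP on geometries from B3LYP-D3(BJ)/def2-SVP in the gas phase wherever nothing else is named, with each barrier counted from the separated molecules. For the step as a whole, the calculation gives a -31.1 kcal/mol reaction energy in electronic energy between the separate, relaxed molecules of the two sides at ωB97M-V/def2-TZVP//B3LYP-D3(BJ)/def2-SVP in the gas phase. The saddle point that separates the two sides carries a 6.5 kcal/mol barrier in electronic energy above the complex of the two partners at ωB97M-V/def2-TZVP//B3LYP-D3(BJ)/def2-SVP in the gas phase. The same saddle point also carries a -1.7 kcal/mol barrier in electronic energy above the separated molecules at ωB97M-V/def2-TZVP//B3LYP-D3(BJ)/def2-SVP in the gas phase. The blind forecast of 17.0 kcal/mol for the barrier in electronic energy above the separated molecules at ωB97M-V/def2-TZVP//B3LYP-D3(BJ)/def2-SVP in the gas phase was 18.7 kcal/mol too high.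

Next comes the cost of reaching that geometry. The electronic distortion energy of partner B at B3LYP-D3(BJ)/def2-SVP in the gas phase, 1.2 kcal/mol, is smaller than that of partner A, 11.6 kcal/mol. Opposite this cost stands an electronic interaction energy of -20.4 kcal/mol between the two distorted partners at the transition state at B3LYP-D3(BJ)/def2-SVP in the gas phase. The frontier orbitals of the separate partners are the following item. Partner A has the HOMO of partner A at -7.9 eV at B3LYP-D3(BJ)/def2-SVP and the LUMO of partner A at -2.3 eV at B3LYP-D3(BJ)/def2-SVP. Partner B has the HOMO of partner B at -6.8 eV at B3LYP-D3(BJ)/def2-SVP and the LUMO of partner B at -0.7 eV at B3LYP-D3(BJ)/def2-SVP. Between the two, the gap from the HOMO of partner A to the LUMO of partner B at B3LYP-D3(BJ)/def2-SVP, 7.2 eV, is larger than the gap from the HOMO of partner B to the LUMO of partner A at B3LYP-D3(BJ)/def2-SVP, 4.5 eV.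

The geometry of the saddle point is the next question, taken one bond at a time. The reference for O9-C8 is O9-C8 at 1.45 Å at the product end of the path, and the optimised saddle point has O9-C8 at 2.50 Å at the transition state. The forecast of 2.35 Å for O9-C8 was 0.15 Å too short, which counts as a hit. The second new bond has its own reference, C7-O2 at 1.38 Å at the product end of the path, and the same saddle point has C7-O2 at 2.06 Å at the transition state. The forecast of 1.78 Å for C7-O2 was 0.28 Å too short.

Bond orders and charges come next. The bond orders are of Wiberg's kind, in the IAO basis and the charges are IAO charges, at B3LYP-D3(BJ)/def2-SVP. As for the charge between the two molecules, partner B has given up 0.16 e of charge at the transition state. The two forming bonds appear as O9-C8 with a bond order of 0.04 at the transition state and C7-O2 with a bond order of 0.23. O9-C8 stands at 4% of its change in bond order, and C7-O2 stands at 22% of its change in bond order. C7-O2 is further along than O9-C8 at the transition state. Within the reacting frame of partner A, the calculation has C4-C3 with a bond order of 1.21 at the transition state, C3-C7 with a bond order of 1.44 and O9-C4 with a bond order of 1.68. The two remaining bonds to oxygen stand at C8-O2 with a bond order of 1.72 and O5-C7 with a bond order of 2.06. The balance between the forming bonds is expressed by a synchronicity of 0.34 at the transition state. The two forming bonds have made 13% of their change in bond order on average at the transition state. The blind forecast that the transition state would be central does not hold: the transition state is early.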